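Which bonds have to be made and broken in `C=C[C:5]#[N+:4][O-:1].[CH2:8]=[S:9]>>C=C[C:5]1=[N:4][O:1][CH2:8][S:9]1`, and where does this step stand in its class?

The step drawn here, read from left to right, is a 1,3-dipolar cycloaddition of a nitrile oxide to a thiocarbonyl group.

Two bonds have to be made, C5-S9 and O1-C8. What has to be broken lies inside two multiple bonds. S9-C8, the double bond of the thiocarbonyl partner, drops to a single bond. C5-N4, drawn as a triple bond in the nitrile oxide, stands as a double bond in the product. The nitrile oxide is a chain of three heavy atoms, C5, N4 and O1, with a formal positive charge on N4 and a formal negative charge on O1; C5 carries a vinyl group. The partner is thioformaldehyde, in which C8 is a methylene end and S9 bears nothing beyond C8. The product is a ring of five atoms, in which O1 is bonded to N4 and C8, and S9 to C8 and C5, with the vinyl group on C5. The formal charges on N4 and O1 are gone in the product.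

Reaction energies are differences between the separate, relaxed molecules of the two sides; the comparison is of electronic energies in the gas phase; the two levels differ in how the energy is computed, not in the structures: the geometries are those of B3LYP-D3(BJ)/def2-SVP. This step's reaction energy is -43.7 kcal/mol at B3LYP-D3(BJ)/def2-SVP and -42.6 kcal/mol at B3LYP-D3(BJ)/def2-TZVP; the shift is +1.1 kcal/mol. Among the 71 steps counted for this class, shifts run from +1.0 kcal/mol to +3.2 kcal/mol in eight cases of ten, with a median of +2.3 kcal/mol; this step, one of those counted, lies inside that span. For a further step in this class, the class's rule gives that step's reaction energy at B3LYP-D3(BJ)/def2-TZVP as the one at B3LYP-D3(BJ)/def2-SVP plus 2.3 kcal/mol, usually to within 1.3 kcal/mol, that span's farthest reach from its median; that margin is on the change of level alone. Worked on this step, -43.7 kcal/mol plus 2.3 kcal/mol makes -41.4 kcal/mol; the value computed at B3LYP-D3(BJ)/def2-TZVP is -42.6 kcal/mol; the difference, 1.2 kcal/mol, is inside the margin.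

How often such an estimate holds was counted on some computed cases of the class; for further cases it may hold less often.

On the same geometries the more reliable ωB97M-V/def2-TZVP gives this step a reaction energy of -51.1 kcal/mol.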